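We have two molecules on the board, `[N-:4]=[N+:2]=[O:5]` and `O=[N+]([O-])[C:3]1=[CH:9]CCCC1`, and both paths start from exactly this pair. The first molecule is a chain of three atoms, with N4 and O5 at its ends and N2 in the middle. The second is a six-membered ring with the double bond C3-C9; the nitro group stands on C3, and C9 carries a hydrogen. Each end of the chain bonds to one carbon of that double bond, and there are two ways to pair them.

Let us write out one pairing: `[N-:4]=[N+:2]=[O:5].O=[N+]([O-])[C:3]1=[CH:9]CCCC1>>O=[N+]([O-])[C@:3]12CCCC[C@H:9]1[N:4]=[N:2][O:5]2`. Here O5-C3 forms and N4-C9 forms, and this is the nitro-bearing carbon at oxygen path. In the other pairing the ends swap carbons: O5-C9 forms and N4-C3 forms, giving `O=[N+]([O-])[C@:3]12CCCC[C@H:9]1[O:5][N:2]=[N:4]2`, and this is the nitro-bearing carbon at nitrogen path. Each product has a new five-membered ring made of C3, C9, N4, N2 and O5, fused to the six-membered ring. The order of the atoms around that new ring is what differs. In both products C3-C9 drops to a single bond, and O5-N2 drops to a single bond.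

That leaves us three questions. How far has each new bond come at each saddle point? How high is each barrier? And what tells the two transition states apart?

In both paths the reacting atoms form a ring of five atoms at the transition state. To follow the bonds we need a convention: charges are IAO charges and bond orders are Wiberg bond orders in the IAO basis, at B3LYP-D3(BJ)/def2-SVP. Starting with the pairing we wrote out, O5-C3 has made 32% of its change in bond order at the transition state of the nitro-bearing carbon at oxygen path, and N4-C9 has made 51% of its change in bond order. Now the swapped pairing: O5-C9 has made 43% of its change in bond order at the transition state of the nitro-bearing carbon at nitrogen path, and N4-C3 has made 44% of its change in bond order. As for the position along the path, the transition state is central in both paths.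

How high does each saddle point stand? For the energies we work on this footing: what follows is electronic energy at ωB97M-V/def2-TZVP on geometries from B3LYP-D3(BJ)/def2-SVP in the gas phase, with each barrier counted from the separated molecules, wherever nothing else is named. In the calculation, the barrier in electronic energy above the separated molecules at ωB97M-V/def2-TZVP//B3LYP-D3(BJ)/def2-SVP in the gas phase on the nitro-bearing carbon at oxygen path, 32.1 kcal/mol, and that on the nitro-bearing carbon at nitrogen path, 31.2 kcal/mol, are about the same. Setting the two side by side, the barrier in electronic energy above the separated molecules at ωB97M-V/def2-TZVP//B3LYP-D3(BJ)/def2-SVP in the gas phase of the nitro-bearing carbon at nitrogen path and that of the nitro-bearing carbon at oxygen path lie 0.9 kcal/mol apart, which counts as about the same. On that gap, the nitro-bearing carbon at nitrogen path and the nitro-bearing carbon at oxygen path lie too close to name a winner.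

With the energies on the board, we turn to the structures of the two saddle points. Which new bond has come further in the pairing we wrote out? At the transition state of the nitro-bearing carbon at oxygen path, O5-C3 is less advanced than N4-C9. And the charges on the two ends of the chain? The two paths are about the same in the charge on O5 and the charge on N4, all at the transition state.

We look next at the two carbons of the ring double bond, which swap partners from one path to the other. In the pairing we wrote out, the computed structure has 0.10 e on C3 at the transition state of the nitro-bearing carbon at oxygen path and -0.11 e on C9. In the swapped pairing, the optimised structure has 0.03 e on C3 at the transition state of the nitro-bearing carbon at nitrogen path and -0.04 e on C9.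

Now the two products, each taken against the starting pair. The reaction energy in electronic energy between the separate, relaxed molecules of the two sides at ωB97M-V/def2-TZVP//B3LYP-D3(BJ)/def2-SVP in the gas phase on the nitro-bearing carbon at nitrogen path, -6.5 kcal/mol, is higher than that on the nitro-bearing carbon at oxygen path, -11.3 kcal/mol. Finally, we put up the barriers from the calculation behind the geometries: the barrier in electronic energy above the separated molecules at B3LYP-D3(BJ)/def2-SVP in the gas phase on the nitro-bearing carbon at oxygen path, 27.4 kcal/mol, and that on the nitro-bearing carbon at nitrogen path, 26.8 kcal/mol, are about the same.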